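I start at the reactant end of the path and write the reaction down as drawn: `C[N-:1][N+:7]#[C:8]C(F)(F)F.C1C[C:4](=[O:9])CCO1>>C[N:1]1[N:7]=[C:8](C(F)(F)F)[O:9][C:4]12CCOCC2`. Two molecules stand on the left, and I take them one at a time. One is `C[N-:1][N+:7]#[C:8]C(F)(F)F`. I read it along its chain. N1 carries a methyl group and a formal negative charge. N7 stands between N1 and C8 and carries a formal positive charge. C8 is triple-bonded to N7 and bears the trifluoromethyl group. So N1 and C8 are the two ends of a chain of three atoms. The other molecule is `[O:9]=[C:4]1CCOCC1`. That is a six-membered ring with one oxygen atom in it. C4 stands opposite that ring oxygen and holds O9 by a double bond. The step drawn here, read from left to right, is a 1,3-dipolar cycloaddition of a nitrile imine to a carbonyl group.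

Now I turn to the right side of the arrow. The product is `C[N:1]1[N:7]=[C:8](C(F)(F)F)[O:9][C:4]12CCOCC2`. C8-O9 forms. N1-C4 forms. So N1, N7, C8, O9 and C4 close a ring of five atoms. C4 then belongs to two rings, the old one and the new one. O9-C4 drops to a single bond. C8-N7 is drawn triple on the left and double on the right. N7 keeps N1 and C8 as its neighbours. That settles what must change. What remains open is how the energy runs along the way.

I need the terms for that. Energies are given in electronic energy at B3LYP-D3(BJ)/def2-SVP in the gas phase, unless something else is named, and a barrier is counted from the complex of the two partners. By bond order is meant the Wiberg bond order in the IAO basis, by charge the IAO charge. The atoms to watch are C8 and O9 on one side, N1 and C4 on the other. At 25% of the stretch of the path in which the bonds change the electronic energy at B3LYP-D3(BJ)/def2-SVP in the gas phase is 11.6 kcal/mol above the complex of the two partners, with C8-O9 at 2.15 Å (bond order 0.16), N1-C4 at 2.40 Å (0.14).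

Where does the transition state lie? The transition state comes at 36% of the stretch of the path in which the bonds change. How high does it stand? The climb comes out as a 12.6 kcal/mol barrier in electronic energy above the complex of the two partners at B3LYP-D3(BJ)/def2-SVP in the gas phase. Beside it stands a 14.1 kcal/mol barrier in electronic energy above the complex of the two partners at ωB97M-V/def2-TZVP//B3LYP-D3(BJ)/def2-SVP in the gas phase. How far have the two forming bonds come there? The two forming bonds have made 25% of their change in bond order at the transition state, on average: by that measure (under 40% early, over 60% late) it is early; where it lies on the way, in per cent of the stretch, is another measure. Along the path the bonds change in one stage.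

I keep going toward the product side and read C8-O9 and N1-C4 once more. At 97% of the stretch of the path in which the bonds change the electronic energy at B3LYP-D3(BJ)/def2-SVP in the gas phase is 26.2 kcal/mol below the complex of the two partners, with C8-O9 at 1.39 Å (bond order 0.99), N1-C4 at 1.59 Å (0.89). The point at 97% of that stretch is not the path's end: its energy stands 19.4 kcal/mol above the minimum at the product end of the path. For the whole step I take a -45.6 kcal/mol reaction energy in electronic energy between the minima at the two ends of the path at B3LYP-D3(BJ)/def2-SVP in the gas phase.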